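The forecaster had before it only the drawn structures, the list of bonds that change, and the method to be used; no energy, no distance and no bond order of the saddle point was available to it. The reactant `C/[N:3]=[C:2](\C)[CH:5]=[C:9]=[O:7]` is an open chain. N3 is doubly bonded to C2, C2 is singly bonded to C5, and C5 opens the cumulated unit that runs through C9 to O7. One methyl group stands on N3 and another on C2. The product `C[N:3]1[CH:5]2[C:9](=[O:7])[C:2]12C` is bicyclic: two three-membered rings share the C2-C5 edge, one of them containing N3 and the other containing C9, which still carries its carbonyl oxygen O7. Two bonds form in this step, C2-C9 and C5-N3. In the drawing C2-N3 drops to a single bond, and C5-C9 drops to a single bond as well.

From these drawings the forecaster reasoned that each new bond closes between atoms that stand two bonds apart in the chain, and that both contacts would have to contract while two small fused rings are built on a common edge. It reasoned that the product would give up the imine and ketene double bonds along with their conjugation, so the step should cost a great deal of energy. The forecaster concluded that the saddle point would therefore lie late and look like the bicyclic product. It thought that the double bonds should be largely undone before the new single bonds could return anything, and it expected the two forming distances to stand close to each other at that point. The forecaster judged that the ketene carbon C9 might ease the approach of C2, and it expected the C2-C9 distance to be the somewhat shorter of the two. For the height of the barrier the forecaster assumed that the case should belong among the hardest ring closures of its family.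

Geometry comes before energy in the computed account. The optimised saddle point has C2-C9 at 1.61 Å at the transition state, against C2-C9 at 1.46 Å at the product end of the path. On this distance, the blind forecast of 1.95 Å for C2-C9 at the transition state came out 0.34 Å too long. The other closing contact appears as C5-N3 at 2.01 Å, which compares with C5-N3 at 1.47 Å at the product end of the path. The blind forecast of 2.02 Å for C5-N3 at the transition state came out 0.01 Å too long, which counts as a hit. The two forming distances, however, stand further apart than the forecaster expected.

How far the bonding itself has moved is a separate question, and it needs a definition: by bond order is meant the Wiberg bond order in the IAO basis, by charge the IAO charge, at B3LYP-D3(BJ)/def2-SVP. In these terms C2-C9 has covered 68% of the way to its product bond order at the transition state, and C5-N3 has covered 48% of the way to its product bond order. The bonds of the old framework stand at a bond order of 1.33 for C2-N3 and a bond order of 1.35 for C5-C9, while the edge that the two rings share shows a bond order of 0.74 for C2-C5. Averaged over the pair, the two forming bonds have made 58% of their change in bond order on average. As to where the saddle point lies on the path, the blind forecast that the transition state would be late does not hold: the transition state is central.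

The energies remain, and they rest on one convention: the level is M06-2X/def2-TZVP//B3LYP-D3(BJ)/def2-SVP in the gas phase and the energies are given in electronic energy, unless something else is named; a barrier is counted from the minimum at the reactant end of the path. The calculation assigns the ring closure a 44.0 kcal/mol reaction energy in electronic energy between the minima at the two ends of the path at M06-2X/def2-TZVP//B3LYP-D3(BJ)/def2-SVP in the gas phase. For the climb, two other functionals were applied to the same structures; one returns a barrier of 75.3 kcal/mol in electronic energy above the minimum at the reactant end of the path at B3LYP-D3(BJ)/def2-SVP in the gas phase. The second returns a barrier of 75.6 kcal/mol in electronic energy above the minimum at the reactant end of the path at ωB97M-V/def2-TZVP//B3LYP-D3(BJ)/def2-SVP in the gas phase. The reference method of this discussion yields a barrier of 74.9 kcal/mol in electronic energy above the minimum at the reactant end of the path at M06-2X/def2-TZVP//B3LYP-D3(BJ)/def2-SVP in the gas phase. Regarding the height, the blind forecast of 52.0 kcal/mol for the barrier in electronic energy above the minimum at the reactant end of the path at M06-2X/def2-TZVP//B3LYP-D3(BJ)/def2-SVP in the gas phase came out 22.9 kcal/mol too low.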